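The forecaster reasoned from the drawing alone, and the first thing it pictured was a bridged ether with an oxygen spanning two bridgehead carbons. Let us put that drawing on the board: `COC(=O)[C:1]1=[C:6](F)[C@H:4]2O[C@@H:7]1[CH:9]=[CH:5]2>>COC(=O)[c:1]1[c:6](F)[cH:4]o[cH:7]1.[CH:5]#[CH:9]`. The step drawn here, read from left to right, is a retro-Diels-Alder loss of an alkyne from a 7-oxanorbornadiene to a furan.

We read the left side slowly. The oxygen joins C4 and C7. Between those two bridgeheads run two carbon bridges: one through C6 and C1, with the fluorine on C6 and the ester group on C1, and one through C5 and C9, which carry only hydrogens. C4-C5 and C7-C9 are the two bonds that break. That frees C5 and C9 as `C#C`, and the oxygen stays in the ring of `COC(=O)[c:1]1[cH:7]o[cH:4][c:6]1F` with C4, C6, C1 and C7.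

Now we stay for a while with the reasoning from the drawing. The forecaster reasoned that both bonds would break in one concerted event through a cyclic transition state. It expected C4-C5 and C7-C9 to stretch almost equally, with C4-C5 marginally the shorter of the two. It thought the ester group and the fluorine too remote from the breaking bonds to change the barrier by much. The forecaster argued that the stabilisation of the furan would develop only once both bonds had stretched past a normal single-bond length. It concluded that the transition state should be late, with the departing fragment largely formed. That delay should show in the height of the barrier, and the forecaster reasoned that shedding an unactivated alkyne would be costly.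

Those are the expectations on the board. We go to the calculation now, and we begin with the geometry of the two bonds that break. The optimised bicycle has a C4-C5 distance of 1.55 Å at the reactant end of the path and a C7-C9 distance of 1.55 Å. Stretched out, the calculation has a C4-C5 distance of 2.26 Å at the transition state. The forecast of 2.20 Å for C4-C5 is 0.06 Å shorter than the calculated value and counts as a hit. The second breaking bond comes in with a C7-C9 distance of 2.08 Å. The forecast of 2.22 Å for C7-C9 is 0.14 Å longer than the calculated value and counts as a hit. Set side by side, C4-C5 at the transition state, 2.26 Å, is longer than C7-C9, 2.08 Å. The forecast that C4-C5 would be marginally the shorter of the two does not hold.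

Lengths are one view of these bonds, and we want a second one. A word on our measures comes first: bond orders are Wiberg bond orders in the IAO basis and charges are IAO charges, at B3LYP-D3(BJ)/def2-SVP. The calculation assigns a bond order of 0.34 for C4-C5 at the transition state and a bond order of 0.42 for C7-C9. C4-C5 has made 65% of its change in bond order, and C7-C9 has made 57% of its change in bond order. The two breaking bonds have made 61% of their change in bond order on average, alongside a synchronicity of 0.94 at the transition state. On the position of the transition state, the blind forecast that the transition state would be late holds: the transition state is late. The path has a single stage.

We look next at the ring that stays behind, where the structure has a bond order of 1.30 for C4-C6 at the transition state, a bond order of 1.24 for C1-C7 and a bond order of 1.40 for C6-C1. The pair of carbons on its way out shows a bond order of 2.50 for C9-C5. For the charges on that pair we write down a charge of -0.17 e on C5 at the reactant end of the path next to a charge of -0.21 e on C5 at the transition state. Its partner has a charge of -0.14 e on C9 at the reactant end of the path next to a charge of -0.21 e on C9 at the transition state.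

That leaves the energies. The level is ωB97M-V/def2-TZVP//B3LYP-D3(BJ)/def2-SVP in the gas phase and the energies are given in electronic energy, unless something else is named; a barrier is counted from the minimum at the reactant end of the path. For the step as a whole the calculation has a 16.1 kcal/mol reaction energy in electronic energy between the minima at the two ends of the path at ωB97M-V/def2-TZVP//B3LYP-D3(BJ)/def2-SVP in the gas phase. The climb itself comes out as a 43.6 kcal/mol barrier in electronic energy above the minimum at the reactant end of the path at ωB97M-V/def2-TZVP//B3LYP-D3(BJ)/def2-SVP in the gas phase. The blind forecast of 37.0 kcal/mol for the barrier in electronic energy above the minimum at the reactant end of the path at ωB97M-V/def2-TZVP//B3LYP-D3(BJ)/def2-SVP in the gas phase lies 6.6 kcal/mol under the calculated value.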